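Start with the frontier orbitals. Partner A is `N#CC[C:5](=[C:4]=O)CC#N`, which bears C4 and C5, and partner B is `[CH:8]#[C:3]C(F)(F)F`, which bears C3 and C8. The calculation places the HOMO of partner A at -7.3 eV at B3LYP-D3(BJ)/def2-SVP and the LUMO of partner A at -2.1 eV at B3LYP-D3(BJ)/def2-SVP. Next to these stand the HOMO of partner B at -8.9 eV at B3LYP-D3(BJ)/def2-SVP and the LUMO of partner B at -0.3 eV at B3LYP-D3(BJ)/def2-SVP.

The step as drawn: `N#CC[C:5](CC#N)=[C:4]=O.FC(F)(F)[C:3]#[CH:8]>>N#CC[C:5]1(CC#N)[C:4](=O)[CH:8]=[C:3]1C(F)(F)F`. As drawn, from left to right, this step is a [2+2] cycloaddition of a ketene with an alkyne to a cyclobutenone.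

Now read the structures. C5 is the ketene carbon with two cyanomethyl groups on it, and C4 is the ketene carbon joined to oxygen. C3 carries the trifluoromethyl group, and C8 carries the lone alkyne hydrogen. C5-C3 and C4-C8 are the two bonds that form, and a four-membered ring closes with the C4 carbonyl in it. C5-C3 joins the two carbons bearing substituents; C4-C8 joins the carbonyl carbon to the carbon with hydrogen. C5-C4 drops to a single bond, and the C8-C3 triple bond ends as a double bond.

Charges are IAO charges and bond orders are Wiberg bond orders in the IAO basis, at B3LYP-D3(BJ)/def2-SVP. Open questions for these notes: which partner gives electrons, which new bond has come further at the saddle point, and does the path pass through an intermediate?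

Electrons to begin with. Two orbital gaps bear on this, and the gap from the HOMO of partner B to the LUMO of partner A at B3LYP-D3(BJ)/def2-SVP, 6.7 eV, is smaller than the gap from the HOMO of partner A to the LUMO of partner B at B3LYP-D3(BJ)/def2-SVP, 7.0 eV. Partner B has given up 0.19 e of charge at the transition state. On the alkyne side, the atom charges are -0.10 e on C3 at the reactant end of the path, then 0.02 e on C3 at the transition state. The ketene side has 0.43 e on C4 at the reactant end of the path, then 0.33 e on C4 at the transition state.

Now the saddle point itself, which has a single imaginary frequency of 292i cm-1 and lengths of 2.68 Å for C5-C3 and 1.71 Å for C4-C8 at the transition state. For comparison, the ring in the product has C5-C3 measuring 1.53 Å at the product end of the path and C4-C8 measuring 1.50 Å. How far has each new bond come? The bond order of C4-C8 at the transition state, 0.59, is larger than that of C5-C3, 0.20. C5-C3 has made 20% of its change in bond order at the transition state, and C4-C8 has made 58% of its change in bond order. Along the path C5-C3 lags behind C4-C8. Where does this point lie, and is there an intermediate? This is an early transition state, and the path runs in one stage.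

Energies next. What follows is electronic energy at ωB97M-V/def2-TZVP on geometries from B3LYP-D3(BJ)/def2-SVP in the gas phase, with each barrier counted from the separated molecules, wherever nothing else is named. How high is the climb? The computed answer is a barrier of 32.7 kcal/mol at ωB97M-V/def2-TZVP//B3LYP-D3(BJ)/def2-SVP in the gas phase, in electronic energy, above the separated molecules. What does it cost to bend each partner into shape, and what do the bent partners offer each other? The 31.9 kcal/mol of electronic energy to distort partner A, the 7.7 kcal/mol of electronic energy to distort partner B and the electronic interaction energy of -14.9 kcal/mol between them add up to the barrier of 24.7 kcal/mol in electronic energy above the separated molecules at B3LYP-D3(BJ)/def2-SVP in the gas phase. Where does the step end? It ends with a -48.3 kcal/mol reaction energy at ωB97M-V/def2-TZVP//B3LYP-D3(BJ)/def2-SVP in the gas phase, in electronic energy, between the separate, relaxed molecules of the two sides.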